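What can be read off the drawing before any number is asked for? The reactant `C[C:2]1=[CH:3]C(N)[CH:8]=[N:1]1` is a ring of five atoms. C2 carries a methyl group and is double-bonded to C3. N1 sits between C2 and C8 and is double-bonded to C8. The fifth ring member is a saturated carbon that bears an amino group, and it is joined to both C3 and C8. In the product `C[C:2]1=[N:1][CH:8]2C(N)[CH:3]21` a new bond C8-C3 forms. C2-C3 drops to a single bond, C2-N1 rises to a double bond, and C8-N1 drops to a single bond. C3, C8 and the amino-bearing carbon then make a ring of three atoms, fused to a ring of four atoms that holds C2 and N1.

What would one expect from this alone? The forecaster reasoned that the five-membered ring forbids the twisting motion that would ease such a closure, so that the transition state should be strongly distorted. It reasoned that the methyl group and the amino group would give scarcely any help. The forecaster judged the product to lie high above the reactant, and it concluded that the transition state should look like the product and come late. The barrier was expected to be the hurdle of the reverse opening added to the energy cost of the product. The forecaster pictured bond formation as a single motion, and it expected no intermediate plateau.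

Before any value can be weighed, the conventions have to be known: unless something else is named, an energy here is an electronic energy at B3LYP-D3(BJ)/def2-SVP in the gas phase, and a barrier is counted from the minimum at the reactant end of the path. Likewise, bond orders are Wiberg bond orders in the IAO basis and charges are IAO charges.

Where do C8 and C3 stand near the start of the stretch, and what does that position cost? In the calculation, at 3% of the stretch of the path in which the bonds change the electronic energy at B3LYP-D3(BJ)/def2-SVP in the gas phase is 69.1 kcal/mol above the minimum at the reactant end of the path, with C8-C3 at 2.00 Å (bond order 0.19). Where on this stretch is the top? The transition state lies at 5% of the stretch of the path in which the bonds change. On the position of the saddle point, the blind forecast that the transition state would be late does not hold: judged by how far the bond changes have come, the transition state is early.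

How high is the top itself? The path's own maximum corresponds to a barrier of 69.2 kcal/mol in electronic energy above the minimum at the reactant end of the path at B3LYP-D3(BJ)/def2-SVP in the gas phase. A second level on the same geometry yields a barrier of 67.1 kcal/mol in electronic energy above the minimum at the reactant end of the path at ωB97M-V/def2-TZVP//B3LYP-D3(BJ)/def2-SVP in the gas phase. As to the height, the blind forecast of 62.0 kcal/mol for the barrier in electronic energy above the minimum at the reactant end of the path at B3LYP-D3(BJ)/def2-SVP in the gas phase came out 7.2 kcal/mol too low.

What remains to be looked at is the product end, where the new bond and the energy can be read again: at 99% of the stretch of the path in which the bonds change the electronic energy at B3LYP-D3(BJ)/def2-SVP in the gas phase is 45.1 kcal/mol above the minimum at the reactant end of the path, with C8-C3 at 1.55 Å (bond order 0.89). Is there any pause between the two ends? The blind forecast that the path would run in one stage holds: along the path the bonds change in one stage.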